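The forecaster pictured `CC(=O)O[B:2](OC(C)=O)[CH2:4][C:3](C)=[O:8]>>CC(=O)O[B:2](OC(C)=O)[O:8][C:3](C)=[CH2:4]` as a boron atom swinging from C4 over to the carbonyl oxygen O8. The step drawn here, read from left to right, is a 1,3-shift of boron from carbon to oxygen in an alpha-boryl ketone. Read off the drawing, B2 in `C[C:3](=[O:8])[CH2:4][B:2](OC(C)=O)OC(C)=O` carries two acetate groups through oxygen and is joined to the methylene carbon C4. C4 is bonded to C3, which also bears a methyl group and is doubly bonded to O8. On the right side, in `[CH2:4]=[C:3](C)[O:8][B:2](OC(C)=O)OC(C)=O`, B2 is joined to O8 and C3 is doubly bonded to C4. Both sides carry the same two acetate groups on B2 and the same methyl group on C3. The atoms B2, C4, C3 and O8 are the ones whose bonds change. So B2-O8 forms and B2-C4 breaks, while C3-O8 drops to a single bond and C4-C3 rises to a double bond, all in the same step.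

The forecaster judged the substituents on boron to matter most. It reasoned that the two acetate groups would donate oxygen lone-pair density into the empty boron orbital. The boron should then be less electrophilic than in a dialkylboron, and the carbonyl oxygen should have to push harder to get in. The forecaster argued that this would raise the barrier relative to a bare boron. Against that it expected a large driving force, since a boron-oxygen bond should be much stronger than a boron-carbon bond. The product should also be a conjugated, well-stabilised structure. The forecaster concluded that so strongly exothermic a rearrangement should pass through an early transition state resembling the reactant. It guessed a value for the barrier from this balance of effects. The boron-carbon bond should be stretched from its normal value at the transition state, and the boron-oxygen contact should still lie above a normal bond length.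

The calculation can now be taken item by item, beginning with the energies. As a convention for what follows, unless something else is named, an energy here is an enthalpy at ωB97M-V/def2-TZVP on geometries from B3LYP-D3(BJ)/def2-SVP in the gas phase, and a barrier is counted from the reactant at its lowest located minimum. For the overall step the calculation arrives at a reaction energy of -10.5 kcal/mol in enthalpy between the separate, relaxed molecules of the two sides at ωB97M-V/def2-TZVP//B3LYP-D3(BJ)/def2-SVP in the gas phase. The climb to the saddle point comes out as a barrier of 12.9 kcal/mol in enthalpy above the reactant at its lowest located minimum at ωB97M-V/def2-TZVP//B3LYP-D3(BJ)/def2-SVP in the gas phase. The blind forecast of 15.0 kcal/mol for the barrier in enthalpy above the reactant at its lowest located minimum at ωB97M-V/def2-TZVP//B3LYP-D3(BJ)/def2-SVP in the gas phase lies 2.1 kcal/mol over the calculated value.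

Turning to geometry, the structure at the left of the path has B2-C4 measuring 1.58 Å at the reactant end of the path. The saddle point has B2-C4 measuring 1.98 Å at the transition state. The forecast of 1.84 Å for B2-C4 is 0.14 Å shorter than the calculated value and counts as a hit. On the oxygen side the same saddle point shows B2-O8 measuring 1.47 Å. The forecast of 1.80 Å for B2-O8 is 0.33 Å longer than the calculated value. Beyond it the path arrives at B2-O8 measuring 1.35 Å at the product end of the path.

The remaining question concerns how far each bond has travelled when the saddle point is reached. For this, by bond order is meant the Wiberg bond order in the IAO basis, by charge the IAO charge, at B3LYP-D3(BJ)/def2-SVP. The saddle point carries B2-O8 with a bond order of 0.82 at the transition state and B2-C4 with a bond order of 0.45. Between the atoms that stay bonded stand C4-C3 with a bond order of 1.44 and C3-O8 with a bond order of 1.19. The charges can be set beside their starting values. Boron carries a charge of 0.55 e on B2 at the reactant end of the path and a charge of 0.57 e on B2 at the transition state. The oxygen has a charge of -0.43 e on O8 at the reactant end of the path and a charge of -0.39 e on O8 at the transition state. The methylene carbon has a charge of -0.47 e on C4 at the reactant end of the path and a charge of -0.45 e on C4 at the transition state. The progress of the two drawn bonds comes next. B2-O8 has covered 71% of the way to its product bond order, and B2-C4 has covered 55% of the way to its product bond order. At the transition state, B2-C4 is less advanced than B2-O8, with a synchronicity of 0.87 at the transition state. On average the two forming and breaking bonds stand at 63% of their change in bond order at the transition state. The blind forecast that the transition state would be early does not hold: the transition state is late.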